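Two bonds have to be made in `C/[N+:1]([O-:6])=[CH:7]/c1cccc(C#N)c1.CC(=O)[C:3]#[CH:8]>>CC(=O)[C:3]1=[CH:8][O:6][N:1](C)[C@@H:7]1c1cccc(C#N)c1`: C7-C3 and O6-C8. No bond is drawn as breaking outright. C7-N1 drops to a single bond, and C3-C8, a triple bond in the alkyne, is drawn as a double bond in the product. As drawn, from left to right, this step is a 1,3-dipolar cycloaddition of a nitrone to an alkyne.

In the nitrone, N1 bears a methyl group and O6 and is double-bonded to C7; C7 bears one hydrogen and a benzene ring with a cyano group in the meta position. N1 carries a formal positive charge and O6 a formal negative charge. In the alkyne, C3 bears the acetyl group and C8 bears one hydrogen, so the two ends of the triple bond differ. The new bonds join C7 to the acetyl-bearing carbon and O6 to the hydrogen-bearing carbon. The ring so closed holds five atoms, C3, C8, O6, N1 and C7, with N1 and O6 neighbours in it and both formally neutral. C7 ends with four different neighbours, and the drawing fixes it as a stereocentre. C8 ends bonded to O6, C3 and its hydrogen; C3 ends bonded to C7, C8 and the acetyl carbon.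

The setting, unless another is named: electronic energy, B3LYP-D3(BJ)/def2-SVP, the gas phase, with a barrier measured from the complex of the two partners. Bond orders are Wiberg bond orders in the IAO basis.

Where does the transition state lie? 37% of the stretch of the path in which the bonds change lies before the transition state. How far have the bond changes come at that point? Judged by how far the bond changes have come at the transition state, 32% on average (under 40% early, over 60% late), the transition state is early; the per cent of the stretch says where it lies on the way, which is another measure. Along the path the bonds change in one stage.

How high does the energy stand at the transition state, and how long are C7-C3 and O6-C8 there? At 37% of the stretch of the path in which the bonds change, the electronic energy at B3LYP-D3(BJ)/def2-SVP in the gas phase is 15.8 kcal/mol above the complex of the two partners, with C7-C3 at 2.29 Å (bond order 0.27), O6-C8 at 1.92 Å (0.43). How high is the barrier of the step? The step has a barrier that comes to 15.8 kcal/mol in electronic energy above the complex of the two partners at B3LYP-D3(BJ)/def2-SVP in the gas phase, and a barrier that comes to 17.7 kcal/mol in electronic energy above the complex of the two partners at ωB97M-V/def2-TZVP//B3LYP-D3(BJ)/def2-SVP in the gas phase stands beside it.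

What do C7-C3 and O6-C8 look like on the far side of the transition state? At 74% of the stretch of the path in which the bonds change, the electronic energy at B3LYP-D3(BJ)/def2-SVP in the gas phase is 15.5 kcal/mol below the complex of the two partners, with C7-C3 at 1.76 Å (bond order 0.81), O6-C8 at 1.45 Å (0.97). At 74% of that stretch the path is not yet at its end: the energy there lies 26.7 kcal/mol above the minimum at the product end of the path. The step has a reaction energy of -42.2 kcal/mol in electronic energy between the minima at the two ends of the path at B3LYP-D3(BJ)/def2-SVP in the gas phase.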